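Question: for the cycloaddition `Cl[c:3]1o[cH:4][cH:9][cH:2]1.COC(=O)[C:5](F)=[CH2:1]>>COC(=O)[C@@:5]1(F)[C@@:3]2(Cl)O[C@H:4]([CH:9]=[CH:2]2)[CH2:1]1`, how high is the barrier, and what does that number depend on?

Start from the drawn structures. In `Cl[c:3]1o[cH:4][cH:9][cH:2]1` C3 carries the chlorine and sits next to the ring oxygen, while C4, on the other side of that oxygen, carries a hydrogen. In `COC(=O)[C:5](F)=[CH2:1]` C5 bears the fluorine and the ester group, and C1 is a methylene end. Two bonds form, C3-C5 and C4-C1, and the reacting atoms make a ring of six atoms at the transition state, which is exo and has the ester carbonyl group s-cis to the reacting C5-C1 double bond. The product is `COC(=O)[C@]1(F)C[C@H]2C=C[C@]1(Cl)O2`.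

The forecaster reasoned that the exo approach and the s-cis ester would cost something against the easiest path. It thought that halogens on both C3 and C5 should add to the climb, yet it expected an accessible reaction with this ester-bearing alkene. For the reaction energy the forecaster argued that the furan ring would give up its cyclic stabilisation. It reasoned that the bicyclic product should be tense, so that the energy release would stay limited.

For the energies, the level is ωB97M-V/def2-TZVP//B3LYP-D3(BJ)/def2-SVP in the gas phase and the energies are given in electronic energy, unless something else is named; a barrier is counted from the separated molecules. The saddle point then stands as a 19.6 kcal/mol barrier in electronic energy above the separated molecules at ωB97M-V/def2-TZVP//B3LYP-D3(BJ)/def2-SVP in the gas phase. On the height of that climb, the blind forecast of 18.5 kcal/mol for the barrier in electronic energy above the separated molecules at ωB97M-V/def2-TZVP//B3LYP-D3(BJ)/def2-SVP in the gas phase came out 1.1 kcal/mol too low, which counts as a hit. Across the whole step the calculation finds a reaction energy in electronic energy between the separate, relaxed molecules of the two sides at ωB97M-V/def2-TZVP//B3LYP-D3(BJ)/def2-SVP in the gas phase that comes to -15.9 kcal/mol. The blind forecast of -12.0 kcal/mol for the reaction energy in electronic energy between the separate, relaxed molecules of the two sides at ωB97M-V/def2-TZVP//B3LYP-D3(BJ)/def2-SVP in the gas phase came out 3.9 kcal/mol too high.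

Now the kind of energy. With vibrations at rest included one obtains a 20.7 kcal/mol barrier in electronic energy with zero-point energy above the separated molecules at ωB97M-V/def2-TZVP//B3LYP-D3(BJ)/def2-SVP in the gas phase. The enthalpy of activation is the difference in enthalpy between the transition state and the starting point, thermal energy of motion included. Here it is a 20.1 kcal/mol barrier in enthalpy above the separated molecules at ωB97M-V/def2-TZVP//B3LYP-D3(BJ)/def2-SVP in the gas phase. The free energy is a 34.3 kcal/mol barrier in free energy (harmonic, 1 atm) above the separated molecules at ωB97M-V/def2-TZVP//B3LYP-D3(BJ)/def2-SVP in the gas phase. Treating the low modes differently yields a 34.7 kcal/mol barrier in free energy (low modes after Grimme, 1 atm) above the separated molecules at ωB97M-V/def2-TZVP//B3LYP-D3(BJ)/def2-SVP in the gas phase, and changing the standard state yields a 32.8 kcal/mol barrier in free energy (low modes after Grimme, 1 M) above the separated molecules at ωB97M-V/def2-TZVP//B3LYP-D3(BJ)/def2-SVP in the gas phase.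

Finally the starting point of the count. The two partners form a complex, and from it the same saddle point is a 24.7 kcal/mol barrier in electronic energy above the complex of the two partners at ωB97M-V/def2-TZVP//B3LYP-D3(BJ)/def2-SVP in the gas phase.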